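On seeing the structures, the forecaster thought of the benzylic carbon-oxygen bond as the weak point. The drawing in question is `Fc1cccc([C@@H:6]([CH:5]=[CH2:1])[O:4][C:3](C(Cl)(Cl)Cl)=[NH:9])c1>>Fc1cccc(/[CH:6]=[CH:5]/[CH2:1][NH:9][C:3](C(Cl)(Cl)Cl)=[O:4])c1`. As drawn, from left to right, this step is a [3,3]-sigmatropic rearrangement of an allylic imidate to an amide (the Overman type). On the left, O4 joins C3 to C6. C6 carries the meta-fluorophenyl ring and the vinyl group C5-C1, and C3 carries the trichloromethyl group and the imine nitrogen N9. On the right, N9 sits between C3 and C1, and the aryl ring stands on the new alkene. Reading across the arrow, N9-C1 forms and O4-C6 breaks. C3-O4 rises to a double bond and C6-C5 rises to a double bond. N9-C3 drops to a single bond and C5-C1 drops to a single bond.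

The forecaster reasoned that the aryl ring on C6 should carry the positive character developing as O4-C6 stretched. The forecaster thought the meta fluorine would take back a little of that help. It reasoned that N9 would be a good nucleophile. The forecaster expected the trichloromethyl group to pull electron density from C3 and to push N9 toward C1. The forecaster expected O4-C6 to be rather long at the transition state because the benzylic bond should be the weaker one. It expected N9-C1 to be still long there. The forecaster judged that the polarised imidate should help the barrier, and it guessed a figure for the climb from the reactant. The forecaster reasoned that a forming bond still long, a breaking bond only partly stretched and a product side gaining an amide should give a central transition state.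

Now for the calculation. In what follows, energies are given in electronic energy at ωB97X-D/def2-TZVP//B3LYP-D3(BJ)/def2-SVP in the gas phase, unless something else is named, and a barrier is counted from the reactant at its lowest located minimum. The step ends on the amide side with a reaction energy of -22.5 kcal/mol in electronic energy between the separate, relaxed molecules of the two sides at ωB97X-D/def2-TZVP//B3LYP-D3(BJ)/def2-SVP in the gas phase. The climb to the saddle point is the next question. On the geometries optimised at B3LYP-D3(BJ)/def2-SVP, the saddle point's and those of the minima on both sides, the barrier in electronic energy above the reactant at its lowest located minimum in the gas phase comes to 26.0 kcal/mol at B3LYP-D3(BJ)/def2-SVP, 24.5 kcal/mol at B3LYP-D3(BJ)/def2-TZVP, 34.3 kcal/mol at M06-2X/6-311+G(d,p), 34.3 kcal/mol at ωB97X-D/def2-SVP and 32.5 kcal/mol at ωB97X-D/def2-TZVP. The blind forecast of 25.0 kcal/mol for the barrier in electronic energy above the reactant at its lowest located minimum at ωB97X-D/def2-TZVP//B3LYP-D3(BJ)/def2-SVP in the gas phase was 7.5 kcal/mol too low.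

Then the geometry. At the saddle point the reacting atoms form a ring of six, in a chair: they lie roughly as in the chair form of cyclohexane, not as in its boat form. Take the forming bond. The product keeps an N9-C1 distance of 1.45 Å at the product end of the path, and the optimised saddle point has an N9-C1 distance of 2.37 Å at the transition state. The forecast of 2.30 Å for N9-C1 was 0.07 Å too short, which counts as a hit. Across the ring, the reactant starts with an O4-C6 distance of 1.44 Å at the reactant end of the path, and the saddle point has an O4-C6 distance of 2.01 Å at the transition state. The forecast of 2.10 Å for O4-C6 was 0.09 Å too long, which counts as a hit.

How far has each bond come at that point? For what comes next, the charges are IAO charges and the bond orders are of Wiberg's kind, in the IAO basis, at B3LYP-D3(BJ)/def2-SVP. The two bonds being made and broken show an N9-C1 bond order of 0.21 at the transition state and an O4-C6 bond order of 0.34. The three-carbon stretch carries a C5-C1 bond order of 1.61 and a C6-C5 bond order of 1.32. The stretch around C3 carries an N9-C3 bond order of 1.61 and a C3-O4 bond order of 1.36. O4 carries a charge of -0.33 e on O4 at the reactant end of the path and then a charge of -0.45 e on O4 at the transition state. C1 carries a charge of -0.27 e on C1 at the reactant end of the path and then a charge of -0.16 e on C1 at the transition state. N9-C1 has covered 21% of the way to its product bond order, and O4-C6 has covered 62% of the way to its product bond order. Along the path N9-C1 lags behind O4-C6. The saddle point has a synchronicity of 0.51 at the transition state. On average the two forming and breaking bonds stand at 41% of their change in bond order at the transition state. The path runs in one stage. The blind forecast that the transition state would be central holds: the transition state is central.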